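`C[C:1](=[O:2])/[CH:9]=[C:7](/Cl)[CH3:3]`

A chlorine atom on C7 and a methyl group on C1 stand next to the reacting atoms in `C[C:1](=[O:2])/[CH:9]=[C:7](/Cl)[CH3:3]>>C/[C:1]([OH:2])=[CH:9]/[C:7](Cl)=[CH2:3]`.

As drawn, from left to right, this step is a [1,5] sigmatropic shift of hydrogen from a methyl group, cis to the carbonyl group, to the oxygen of an enone or enal, giving a dienol.

What is each molecule? On the left stands an enone: the carbonyl group C1-O2 is joined through C9 to the double bond C7-C9, and the methyl group that gives up its hydrogen is C3, on C7. On the right stands a dienol, with a hydroxyl group on C1 and a methylene end at C3.

Which bonds are new, and which are gone? H3-O2 forms on the product side, and H3-C3 breaks. The two atoms that exchange H3 are the ends of a chain that runs from O2 through C1, C9 and C7 to C3.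

What becomes of the bonds along that chain? C3-C7 rises to a double bond, and C9-C1 rises to a double bond. C7-C9 drops to a single bond, and C1-O2 drops to a single bond.

What sits on the middle of the chain? C9 carries one hydrogen.

Everything here is at B3LYP-D3(BJ)/def2-SVP in the gas phase, the geometries and harmonic frequencies too; in this class one molecule becomes another; a reaction energy here is the product side's energy less the reactant side's, taken between the reactant and the product, each at its lowest located minimum.

In electronic energy the reaction energy is 9.6 kcal/mol, with zero-point energy 10.2 kcal/mol: this step's correction comes to +0.6 kcal/mol.

Every vibration keeps some energy even at absolute zero, its zero-point energy; the number of molecules stays the same, so no free motion is traded for vibration: the correction comes from vibrations that have grown stiffer or softer.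

Class aside, over 14,077 computed steps in which one molecule becomes another, none larger than 26 non-hydrogen atoms, 0.0 kcal/mol is the median correction, and from -0.9 kcal/mol to +1.8 kcal/mol lie four in five; where no class is known, nothing is added to the electronic reaction energy; keep a margin of 1.8 kcal/mol.

Counting this class alone, 153 steps give a median correction of +0.8 kcal/mol, four in five between +0.5 kcal/mol and +1.0 kcal/mol; this step's own correction lies inside that range.

The reaction energy with zero-point energy of a further step of this class is estimated by its electronic reaction energy plus 0.8 kcal/mol, the margin being 0.3 kcal/mol, as far as that range reaches from the median; it is the correction's spread that the margin measures: how accurate the reaction energy is at this level is another matter.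

Worked on this step, the rule by the count of molecules keeps 9.6 kcal/mol; computed: 10.2 kcal/mol; 0.6 kcal/mol apart, inside the count's margin of 1.8 kcal/mol.

By the class's median, 9.6 kcal/mol plus 0.8 kcal/mol, the estimate for this step is 10.4 kcal/mol: a gap of 0.2 kcal/mol to the computed 10.2 kcal/mol, inside the class's margin of 0.3 kcal/mol; on this step the class's rule is the closer of the two.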